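Every bond stays in place on both sides of the step, and a single drawing serves for start and end. `[CH2:1]1[CH2:3][CH:5]([CH2:2][CH2:8][N:6]1[C:7](C1CCCC1)=[O:4])[N:9]1c2c(CC1)c(ccc2)NC(=O)c1cccc(c1)C#N` The moving part is the six-membered ring C2-C8-N6-C1-C3-C5. Its nitrogen N6 is bonded to the carbonyl carbon C7, which bears O4 and a cyclopentyl ring. At the opposite end of the ring, C5 is bonded to N9, the nitrogen of an indoline unit. The benzene ring of that indoline carries an amide link to a cyanophenyl ring. The step is a piperidine ring passing out of its chair. The chair is the one in which N9 on C5 is equatorial. Both energies and geometries come from OrbMol v2, which is a neural network potential.

The forecast began from the drawing alone, with a plain six-membered carbon ring as its yardstick. The forecaster reasoned that N6, held nearly flat by conjugation with the carbonyl on C7, removed some torsional cost and tolerated twisting, which should lower both the barrier and the end form a little. N9 on C5 was judged able to stay pseudo-equatorial in a twist form, which spared its fused bicycle a severe clash, although a small rotation of N9 to relieve contacts with the hydrogens on C2 and C3 was taken to give back part of the amide saving. The cyclopentyl group on C7 was placed far from C5, where it touched only the C1 and C8 methylene contacts, and these were expected to change little. The carbonyl was expected to stay conjugated throughout, and no new internal hydrogen bond was foreseen, as the distant anilide could reach O4 only through a costly fold. The forecaster therefore settled on a barrier just under that of the carbon ring and a twist-boat end form lying a little nearer the chair than the carbon ring's own.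

Energies are gas-phase electronic energy, counted from the starting minimum, save where noted. The path out of the chair takes a climb of 8.2 kcal/mol in electronic energy to the saddle point. The path began from a single starting conformer. The guess of 9.8 kcal/mol for the barrier in electronic energy came out 1.6 kcal/mol too high. The same saddle point carries a free energy barrier of 8.2 kcal/mol at 298 K (low modes treated after Grimme). The potential imitates ωB97M-V with def2-TZVPD. The two minima are a chair and a boat-like form. The ring's puckering amplitude is 0.57 Å in the chair, 0.62 Å at the saddle and 0.75 Å in the boat-like form. The sum of the three bond angles at N6 reads 360° at the saddle, against about 360° in the chair and about 360° in the boat-like form. At the saddle point the departure from flat about N6-C7 comes to about 5°. The step ends 4.7 kcal/mol above its start in electronic energy. The guess for end minus start in electronic energy, 4.6 kcal/mol, was 0.1 kcal/mol too low. In free energy at 298 K the end lies at 4.1 kcal/mol against the start. The boat-like form faces 3.5 kcal/mol in electronic energy for the reverse step. Other ways out of this chair, and the other chair, were not computed.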